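`COC(=O)C[C@H:4](C)[C:7](=O)[N:2]=[N+:9]=[N-:5]`

C4 carries a hydrogen, a methyl group and a methylene group leading to a methyl ester, and its remaining neighbour is C7, the carbonyl carbon of an acyl azide, as the reaction shows: `COC(=O)C[C@H:4](C)[C:7](=O)[N:2]=[N+:9]=[N-:5]>>COC(=O)C[C@H:4](C)[N:2]=[C:7]=O.[N:9]#[N:5]`. As drawn, from left to right, this step is a Curtius rearrangement. On the left stands one molecule, the acyl azide `COC(=O)C[C@H:4](C)[C:7](=O)[N:2]=[N+:9]=[N-:5]`. On the right stand two molecules, the isocyanate `COC(=O)C[C@H:4](C)[N:2]=[C:7]=O` and dinitrogen `[N:9]#[N:5]`. In the azide, C7 bears its carbonyl oxygen and N2. N2 is doubly bonded to N9, which carries the formal positive charge, and N9 is doubly bonded to the terminal N5, which carries the formal negative charge. C4 is a stereocentre as drawn. On the product side one bond is new, C4-N2, and two are gone, C4-C7 and N2-N9. C4 passes from C7 to N2, and N2 takes the place of C7 in the drawn configuration at C4. C7-N2, a single bond in the azide, rises to a double bond, which gives the isocyanate its chain of N2, C7 and oxygen joined by two double bonds. N9-N5 rises to a triple bond, and dinitrogen carries no formal charges. All energies are electronic energies in the gas phase; both levels are run on one set of geometries, from B3LYP-D3(BJ)/def2-SVP; by reaction energy is meant the difference between the separate, relaxed molecules of the two sides. This step's reaction energy is -44.1 kcal/mol at B3LYP-D3(BJ)/def2-SVP and -48.3 kcal/mol at B3LYP-D3(BJ)/def2-TZVP: a shift of -4.2 kcal/mol. Over 224 counted steps of this class, shifts run from -5.4 kcal/mol to -4.5 kcal/mol in eight cases of ten, with a median of -4.8 kcal/mol; this step, one of those counted, lies over that span. With a further step of this class in hand, the estimate of the reaction energy at B3LYP-D3(BJ)/def2-TZVP is the value at B3LYP-D3(BJ)/def2-SVP less 4.8 kcal/mol, with a margin of 0.6 kcal/mol (how far that span reaches from its median); such a margin covers the move from one level to the other and says nothing of the error left at the second. Applied to this step, the rule turns -44.1 kcal/mol into -48.9 kcal/mol (less 4.8 kcal/mol); the value computed at B3LYP-D3(BJ)/def2-TZVP is -48.3 kcal/mol, a gap of 0.6 kcal/mol, inside the margin; a step beyond the span's end nearer the median can still lie inside the margin, which is the span's longer side.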